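`C[N:3]=[CH2:1].N[CH:2]=[O:9]`

Four atoms carry all the change in this step: C1, N3, C2 and O9, and at the saddle point they form a ring of four. The imine `[CH2:1]=[N:3]C` brings C1 and N3, joined by a double bond, with a methyl group on N3. The amide `N[CH:2]=[O:9]` brings C2 and O9, the carbonyl pair, with an amino group on C2. The two double bonds meet side by side. N3-C2 forms and C1-O9 forms. C1-N3 drops to a single bond and C2-O9 drops to a single bond. What comes out is `C[N:3]1[CH2:1][O:9][C@@H:2]1N`, a saturated ring in which C2 now holds four different neighbours and still carries its amino group.

As a chemist who makes things, I read such a step with one question in mind: how high is the hill between the two separate molecules and the saddle point? A second question comes right behind it. The quoted height belongs to one level of theory, so how does the number move when the level is changed while the structures stay as they were optimised?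

The convention comes before any number: what follows is electronic energy at B3LYP-D3(BJ)/def2-SVP in the gas phase wherever nothing else is named, with each barrier counted from the separated molecules.

The shifts can be taken one level at a time, starting from the geometry's own level. Going to the parent level that has the same basis set, the calculation finds that in electronic energy in the gas phase, the change from B3LYP-D3(BJ)/def2-SVP to B3LYP/def2-SVP//B3LYP-D3(BJ)/def2-SVP raises the barrier, counted from the separated molecules, by 3.8 kcal/mol. For the next level in line, the calculation finds that in electronic energy in the gas phase, the change from B3LYP-D3(BJ)/def2-SVP to M06-2X/def2-TZVP//B3LYP-D3(BJ)/def2-SVP raises the barrier, counted from the separated molecules, by 2.2 kcal/mol. For the remaining level, the calculation finds that in electronic energy in the gas phase, the change from B3LYP-D3(BJ)/def2-SVP to ωB97M-V/def2-TZVP//B3LYP-D3(BJ)/def2-SVP raises the barrier, counted from the separated molecules, by 1.3 kcal/mol.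

With the shifts told, what are the heights themselves? According to the calculation, with the saddle point and the minima on both sides kept as optimised at B3LYP-D3(BJ)/def2-SVP, the barrier in electronic energy above the separated molecules in the gas phase comes to 49.0 kcal/mol at B3LYP-D3(BJ)/def2-SVP, 52.8 kcal/mol at B3LYP/def2-SVP, 51.1 kcal/mol at M06-2X/def2-TZVP and 50.2 kcal/mol at ωB97M-V/def2-TZVP.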